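In the nitrile ylide `CC[C:6]#[N+:3][CH2-:5]`, an ethyl group sits on C6, and C5 is a methylene end with a formal negative charge, bonded to N3, which bears a formal positive charge. In the alkyne `COc1ccc([C:7]#[CH:4])cc1`, C7 bears a phenyl ring with a methoxy group para to the triple bond, and C4, the terminal carbon, bears one hydrogen. The reaction as drawn is `CC[C:6]#[N+:3][CH2-:5].COc1ccc([C:7]#[CH:4])cc1>>CC[C:6]1=[N:3][CH2:5][C:7](c2ccc(OC)cc2)=[CH:4]1`. The step drawn here, read from left to right, is a 1,3-dipolar cycloaddition of a nitrile ylide to an alkyne. The ylide brings a chain of three heavy atoms, C5, N3 and C6, and the alkyne brings its two carbons, C7 and C4. Two bonds form, both between carbons. C6-C4 is a new bond that joins the ethyl-bearing end of the ylide to the hydrogen-bearing carbon of the alkyne. C5-C7 is a new bond that joins the methylene end to the aryl-bearing carbon of the alkyne. The product `CC[C:6]1=[N:3][CH2:5][C:7](c2ccc(OC)cc2)=[CH:4]1` is one neutral molecule with a five-membered ring made of these five atoms. On this side the formal charges on N3 and C5 are gone. The triple bond of the alkyne is gone as well: C4-C7 drops to a double bond. The carbon-nitrogen triple bond of the ylide is drawn as a double bond in the product. In the ring, C5 bears two hydrogens, C7 bears the aryl group, C4 bears its hydrogen and C6 bears the ethyl group. A reaction energy is the difference between the separate, relaxed molecules of the two sides; one set of geometries, optimised at B3LYP-D3(BJ)/def2-SVP, serves both levels; electronic energies in the gas phase are used throughout. At M06-2X/def2-TZVP this step's reaction energy is -92.6 kcal/mol; at ωB97M-V/def2-TZVP it is -97.2 kcal/mol; that is a shift of -4.6 kcal/mol. In this class, with 296 steps counted, shifts run from -5.7 kcal/mol to -4.2 kcal/mol in eight cases of ten, with a median of -4.8 kcal/mol; among those counted, this step lies inside that span. For a further step of this class, the class's rule gives its reaction energy at ωB97M-V/def2-TZVP as the one at M06-2X/def2-TZVP less 4.8 kcal/mol, usually to within 0.9 kcal/mol (how far the span above reaches from its median); what the margin covers is the shift's spread among the counted steps, not the error of either level. This step by the rule: -92.6 kcal/mol less 4.8 kcal/mol comes to -97.4 kcal/mol, where ωB97M-V/def2-TZVP gives -97.2 kcal/mol; 0.2 kcal/mol apart, inside the margin.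

How often such an estimate holds was counted on some computed cases of the class; for further cases it may hold less often.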